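`CC[n:9]1[n:7][c:6](-c2ccccc2Cl)[o:5][c:1]1=O`

Trust only the drawing to begin with. A five-membered ring holds N9, N7, C6, O5 and C1. An ethyl group sits on N9, and C6 carries a phenyl ring with chlorine on the carbon beside the point of attachment. C1 lies between N9 and O5, and it bears a doubly bonded oxygen outside the ring. The reaction as drawn is `CC[n:9]1[n:7][c:6](-c2ccccc2Cl)[o:5][c:1]1=O>>CC[N-:9][N+:7]#[C:6]c1ccccc1Cl.O=[C:1]=[O:5]`. As drawn, from left to right, this step is a loss of carbon dioxide from a 1,3,4-oxadiazol-2(3H)-one to a nitrile imine. Two bonds break, C6-O5 and N9-C1.

What would a reader of these structures alone predict? From the structures one would expect the ring to split in a single event, through one transition state and with no intermediate. The forecaster reasoned that the fragment holding N7 and C6 would be a high-energy dipole, so the step should be strongly endothermic in electronic energy. The forecaster concluded that the transition state should then lie late. The forecaster argued that C6-O5 should give way ahead of N9-C1, because positive charge on C6 would be shared with the aryl ring. Opening N9-C1 first would leave a positive C1 with little help. The forecaster reasoned that forming carbon dioxide would repay only part of the cost of opening the ring. From this it guessed a value for the barrier.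

Now the calculation. The level is B3LYP-D3(BJ)/def2-SVP in the gas phase and the energies are given in electronic energy, unless something else is named; a barrier is counted from the minimum at the reactant end of the path. The charges are IAO charges and the bond orders are of Wiberg's kind, in the IAO basis.

How many stages does the path really have? The blind forecast that the path would run in one stage holds: along the path the bonds change in one stage. What do C6-O5 and N9-C1 look like near the top of the climb? 50% into the stretch of the path in which the bonds change, the electronic energy at B3LYP-D3(BJ)/def2-SVP in the gas phase stands at 51.2 kcal/mol above the minimum at the reactant end of the path; C6-O5 is 2.43 Å long (bond order 0.14), N9-C1 is 1.63 Å long (0.66). Where exactly is the transition state? The transition state lies at 51% of the stretch of the path in which the bonds change. And how far have the two breaking bonds come by then? The blind forecast that the transition state would be late holds: the two breaking bonds have made 67% of their change in bond order at the transition state, on average: by that measure (under 40% early, over 60% late) it is late; where it lies on the way, in per cent of the stretch, is another measure.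

Do C6-O5 and N9-C1 break together, or one after the other? The blind forecast that C6-O5 would change before N9-C1 along the path holds: along the path C6-O5 changes before N9-C1. How far apart do the two bonds run? C6-O5 reaches half of its change at 26% of the stretch of the path in which the bonds change, and N9-C1 reaches half of its change at 56% of that stretch.

What is left of N9-C1 and C6-O5 at the far side of the stretch? 99% into the stretch of the path in which the bonds change, the electronic energy at B3LYP-D3(BJ)/def2-SVP in the gas phase stands at 44.6 kcal/mol above the minimum at the reactant end of the path; C6-O5 is 2.95 Å long (bond order 0.01), N9-C1 is 2.25 Å long (0.13). The point at 99% of that stretch is not the path's end: its energy stands 5.4 kcal/mol above the minimum at the product end of the path. The step has a 39.2 kcal/mol reaction energy in electronic energy between the minima at the two ends of the path at B3LYP-D3(BJ)/def2-SVP in the gas phase.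

How high is the top of the climb, then? The calculation arrives at a barrier in electronic energy above the minimum at the reactant end of the path at ωB97M-V/def2-TZVP//B3LYP-D3(BJ)/def2-SVP in the gas phase that comes to 57.2 kcal/mol. Beside it stands a barrier in electronic energy above the minimum at the reactant end of the path at B3LYP-D3(BJ)/def2-SVP in the gas phase that comes to 51.2 kcal/mol. The blind forecast of 46.0 kcal/mol for the barrier in electronic energy above the minimum at the reactant end of the path at B3LYP-D3(BJ)/def2-SVP in the gas phase was 5.2 kcal/mol too low.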